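`C[C@H:9](F)[CH2:2][O:8][CH:5]=[O:1]`

The bonds to reckon with are H9-O1, H9-C9 and C2-O8, in `C[C@H:9](F)[CH2:2][O:8][CH:5]=[O:1]>>C[C:9](F)=[CH2:2].[O:8]=[CH:5][OH:1]`. As drawn, from left to right, this step is an ester pyrolysis (syn elimination of an acid from a carboxylic or carbonic ester).

The left side is one molecule, the formate ester of a fluorinated three-carbon alcohol. The ester oxygen O8 links the formyl carbon C5 to the methylene carbon C2, and O1 is the carbonyl oxygen. The right side is two molecules, a fluoroalkene and formic acid. H9 starts on C9 and ends on O1: H9-C9 breaks and H9-O1 forms. C2-O8 breaks as well, and that bond is the only link between the alkyl part and the formyl part. C9-C2 rises to a double bond, the alkene of the fluoroalkene. O8-C5 rises to a double bond and C5-O1 drops to a single bond, so the two oxygens swap jobs: O8 is the carbonyl oxygen of formic acid, and O1 is its hydroxyl oxygen. A fluorine and a methyl group sit on C9, the carbon that gives up H9. C9 is a stereocentre on the left and an alkene carbon on the right.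

A reaction energy here is the product side's energy less the reactant side's, taken between the separate, relaxed molecules of the two sides; in this class one molecule becomes two; energies, geometries and harmonic frequencies alike come from B3LYP-D3(BJ)/def2-SVP, gas phase. The electronic reaction energy of this step, 16.0 kcal/mol, becomes 12.5 kcal/mol with zero-point energy: the correction amounts to -3.5 kcal/mol. Zero-point energy is what vibrations hold even at absolute zero; where one molecule splits, some of its vibrations turn into translation and rotation of the two parts, which takes from the product side's zero-point energy. Whatever the class, over 8,144 computed steps in which one molecule becomes two, the largest with 24 non-hydrogen atoms, the median of the corrections is -3.8 kcal/mol and four in five fall between -5.0 kcal/mol and -2.4 kcal/mol; so a step of no known class is estimated by its electronic reaction energy less 3.8 kcal/mol, with 1.4 kcal/mol as the margin. For the 226 steps counted in this class alone the correction has a median of -3.0 kcal/mol and spans -3.5 kcal/mol to -2.4 kcal/mol in four cases of five; this step lies at the lower end of that range. With the class known, take 3.0 kcal/mol off a further step's electronic reaction energy to get the one with zero-point energy, with a margin of 0.6 kcal/mol, as far as that range reaches from the median; neither margin says how accurate a reaction energy is at this level: each measures the spread of the correction. Worked on this step, the rule by the count of molecules gives 12.2 kcal/mol; computed: 12.5 kcal/mol; 0.3 kcal/mol apart, inside the count's margin of 1.4 kcal/mol. The class's rule on this step: 16.0 kcal/mol less 3.0 kcal/mol gives 13.0 kcal/mol, 0.5 kcal/mol from the computed 12.5 kcal/mol, inside the class's margin of 0.6 kcal/mol; on this step the rule by the count of molecules is the closer of the two.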